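The forecaster's first thought on seeing the structures was of an insertion: the carbon-oxygen double bond of one molecule would slip into the central carbon-carbon single bond of the other. Partner A is `[H]/N=[CH:1]\[CH:2]=N/[H]`, which bears C1 and C2, and partner B is `[O:9]=[C:3](O)O`, which bears C3 and O9. In the drawn product C1 and C2 share no bond, C2 is bonded to C3 and C1 to O9, so C2-C1 breaks, C3-C2 forms, O9-C1 forms and C3-O9 drops to a single bond in the same step. The two hydroxyl groups stay on C3, and each imine group stays on its carbon.

The forecaster pictured a concerted rearrangement in which C1, C2, C3 and O9 would form a quadrilateral at the transition state. The forecaster reasoned that four-center insertions of this sort are costly. The forecaster argued that the breaking bond would be strong and conjugated. The carbonyl pi bond was thought to be stabilized by the two hydroxyl donors, and the forecaster concluded that neither partner would readily give up its bonding. The imine groups on C1 and C2 might delocalize radical or charge character during the cleavage, and that should help somewhat. The two hydroxyl groups were thought to make C3 electrophilic toward C2 and O9 a tolerable nucleophile toward C1. The forecaster judged that none of this would remove the geometric cost of a four-membered transition state. The forecaster therefore expected a costly barrier and committed to a single figure for it. The forecaster expected C2-C1 to be stretched past the midpoint of its breaking at the transition state. O9-C1 should be partly formed there. The forecaster assumed no strong bias in either direction. Bond breaking and bond making should both be about equally advanced, and the forecaster concluded that the transition state would be central.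

The computed path comes next. The level is ωB97M-V/def2-TZVP//B3LYP-D3(BJ)/def2-SVP in the gas phase and the energies are given in electronic energy, unless something else is named; a barrier is counted from the complex of the two partners. The saddle point carries a single imaginary frequency of 925i cm-1, and along the path the bonds change in one stage. Reaching that saddle point costs a barrier in electronic energy above the complex of the two partners at ωB97M-V/def2-TZVP//B3LYP-D3(BJ)/def2-SVP in the gas phase that comes to 91.5 kcal/mol. The blind forecast of 66.0 kcal/mol for the barrier in electronic energy above the complex of the two partners at ωB97M-V/def2-TZVP//B3LYP-D3(BJ)/def2-SVP in the gas phase lies 25.5 kcal/mol under the calculated value. Beyond it the path ends with a reaction energy of 12.8 kcal/mol in electronic energy between the minima at the two ends of the path at ωB97M-V/def2-TZVP//B3LYP-D3(BJ)/def2-SVP in the gas phase.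

The distances come one bond at a time. The breaking bond starts from a C2-C1 distance of 1.49 Å at the reactant end of the path and reaches a C2-C1 distance of 1.87 Å at the transition state. The forecast of 2.05 Å for C2-C1 is 0.18 Å longer than the calculated value. The optimised structures give an O9-C1 distance of 1.38 Å at the product end of the path and an O9-C1 distance of 1.69 Å at the transition state. The forecast of 1.85 Å for O9-C1 is 0.16 Å longer than the calculated value. The remaining new bond has a C3-C2 distance of 2.08 Å and a C3-C2 distance of 1.53 Å at the product end of the path. The motion over the saddle point involves all three: of the stretching of the three forming and breaking bonds in the imaginary mode, C3-C2 makes up 35%, and of the stretching of the three forming and breaking bonds in the imaginary mode, C2-C1 makes up 30%.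

Between the two molecules, the gap from the HOMO of partner A to the LUMO of partner B at B3LYP-D3(BJ)/def2-SVP, 8.1 eV, is larger than the gap from the HOMO of partner B to the LUMO of partner A at B3LYP-D3(BJ)/def2-SVP, 6.1 eV. The bond orders are of Wiberg's kind, in the IAO basis and the charges are IAO charges, at B3LYP-D3(BJ)/def2-SVP. At the saddle point, partner B has given up 0.04 e of charge at the transition state, and partner A has taken up 0.04 e of charge at the transition state.

How far has each bond come at the saddle point? The calculation assigns a bond order of 0.50 for C2-C1 at the transition state and a bond order of 0.51 for O9-C1, and the carbonyl bond shows a bond order of 1.21 for C3-O9. The bond order of O9-C1 at the transition state, 0.51, is larger than that of C3-C2, 0.31. In terms of progress, C2-C1 has made 52% of its change in bond order at the transition state, and O9-C1 has made 50% of its change in bond order, while C3-C2 has made 34% of its change in bond order. For the breaking bond and the new carbon-oxygen bond, C2-C1 and O9-C1 are about equally far along at the transition state. Over the whole set, the three forming and breaking bonds have made 46% of their change in bond order on average at the transition state, and the structure has a synchronicity of 0.87 at the transition state. On the look of the saddle point as a whole, the blind forecast that the transition state would be central holds: this is a central transition state.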